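`CO[C:1]([O:2][CH2:8][C:7](NC(C)=O)=[CH2:6])=[CH2:5]`

Six atoms carry every change in this step: C1, O2, C8, C7, C6 and C5. At the saddle point they close a ring of six atoms in a boat shape. The whole labelled reaction is `CO[C:1]([O:2][CH2:8][C:7](NC(C)=O)=[CH2:6])=[CH2:5]>>CO[C:1](=[O:2])[CH2:5][CH2:6][C:7](NC(C)=O)=[CH2:8]`.

What has to happen can be read from the drawing. In the reactant `CO[C:1]([O:2][CH2:8][C:7](NC(C)=O)=[CH2:6])=[CH2:5]` the atom O2 joins C1 to the methylene C8. The methylene ends C5 and C6 are not bonded to each other. C5-C6 forms. O2-C8 breaks. C1-O2 rises to a double bond and C8-C7 rises to a double bond. C5-C1 drops to a single bond and C7-C6 drops to a single bond. The methoxy group stays on C1 and the acetamido group stays on C7. The product `CO[C:1](=[O:2])[CH2:5][CH2:6][C:7](NC(C)=O)=[CH2:8]` therefore holds a methyl ester, and C7 again carries a terminal methylene, now C8.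

How high is the saddle point above the reactant? Before any figure, a sceptic asks what kind of figure it is and from where it is counted. The convention is this: barriers are counted from the reactant at its lowest located minimum; unless something else is named they are given in electronic energy, in the gas phase, at B3LYP-D3(BJ)/def2-SVP. The saddle point and the minima on both sides of it were optimised at that level, and every other level named below is a single point on those structures.

At the geometry's own level the calculation finds a 23.6 kcal/mol barrier in electronic energy above the reactant at its lowest located minimum at B3LYP-D3(BJ)/def2-SVP in the gas phase. What lies on the far side of the saddle point? The same treatment yields a reaction energy in electronic energy between the separate, relaxed molecules of the two sides at B3LYP-D3(BJ)/def2-SVP in the gas phase that comes to -39.7 kcal/mol.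

How does the barrier read when another level is set on the same structures? Begin with the pair that shares a functional name and differs in basis set. One member of the pair returns a 30.6 kcal/mol barrier in electronic energy above the reactant at its lowest located minimum at M06-2X/6-31G(d)//B3LYP-D3(BJ)/def2-SVP in the gas phase. As a shift, set against B3LYP-D3(BJ)/def2-SVP, M06-2X/6-31G(d)//B3LYP-D3(BJ)/def2-SVP raises the barrier, counted from the reactant at its lowest located minimum, by 7.0 kcal/mol, both in electronic energy in the gas phase. For its partner the result is a 30.5 kcal/mol barrier in electronic energy above the reactant at its lowest located minimum at M06-2X/6-311+G(d,p)//B3LYP-D3(BJ)/def2-SVP in the gas phase. Here set against B3LYP-D3(BJ)/def2-SVP, M06-2X/6-311+G(d,p)//B3LYP-D3(BJ)/def2-SVP raises the barrier, counted from the reactant at its lowest located minimum, by 6.9 kcal/mol, both in electronic energy in the gas phase. The reaction energies of the pair come next. They are a reaction energy in electronic energy between the separate, relaxed molecules of the two sides at M06-2X/6-31G(d)//B3LYP-D3(BJ)/def2-SVP in the gas phase that comes to -38.9 kcal/mol and a reaction energy in electronic energy between the separate, relaxed molecules of the two sides at M06-2X/6-311+G(d,p)//B3LYP-D3(BJ)/def2-SVP in the gas phase that comes to -38.0 kcal/mol.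

What do the remaining two levels say? One of them has a 30.4 kcal/mol barrier in electronic energy above the reactant at its lowest located minimum at ωB97X-D/def2-SVP//B3LYP-D3(BJ)/def2-SVP in the gas phase. For it, set against B3LYP-D3(BJ)/def2-SVP, ωB97X-D/def2-SVP//B3LYP-D3(BJ)/def2-SVP raises the barrier, counted from the reactant at its lowest located minimum, by 6.8 kcal/mol, both in electronic energy in the gas phase. Its companion number for the whole step is a reaction energy in electronic energy between the separate, relaxed molecules of the two sides at ωB97X-D/def2-SVP//B3LYP-D3(BJ)/def2-SVP in the gas phase that comes to -41.6 kcal/mol. The other level brings a 29.9 kcal/mol barrier in electronic energy above the reactant at its lowest located minimum at ωB97M-V/def2-TZVP//B3LYP-D3(BJ)/def2-SVP in the gas phase, along with a reaction energy in electronic energy between the separate, relaxed molecules of the two sides at ωB97M-V/def2-TZVP//B3LYP-D3(BJ)/def2-SVP in the gas phase that comes to -39.5 kcal/mol. For this last one, set against B3LYP-D3(BJ)/def2-SVP, ωB97M-V/def2-TZVP//B3LYP-D3(BJ)/def2-SVP raises the barrier, counted from the reactant at its lowest located minimum, by 6.3 kcal/mol, both in electronic energy in the gas phase.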